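The same atoms and the same bonds stand on both sides of this step, and one drawing serves for start and end: `c1cc(c[cH:2][c:5]1[NH:3][C:7]([c:6]1c(Cl)c(Cl)c([nH]1)C)=[O:4])Nc1onc(n1)C(=O)O`. A pyrrole ring carries a methyl group and two chlorines, and its carbon C6 is bonded to the carbonyl carbon C7, which bears O4. C7 is bonded to N3, which bears H3 and joins C5 of a benzene ring. Opposite C5 on that benzene ring, an amine nitrogen links to an oxadiazole ring carrying a carboxylic acid. No bond forms or breaks: this is a turn about the carbon-nitrogen bond in an N-aryl amide. The axis is C7-N3, with O4 and C6 on its carbonyl end and H3 and C5 on its nitrogen end. Coordinates and energies come from OrbMol v2 (a neural network potential).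

The drawing leaves several questions open. Which atom stands on the side of O4 at each end of the path? How far does the turn carry O4 past H3 and C5? Does C7-N3 stretch on the way up? Does N3 stay in one plane with its three neighbours? Does C7-C6 respond? Does the benzene ring stay still while the amide turns? What does the passage cost?

Take the two ends first. The side of O4 is held by C5 at the outset and by H3 at the finish. Two torsions follow the turn. At the top the torsion angle O4-C7-N3-H3 comes to 70°; it is about 180° at the outset and about 5° at the finish. The dihedral angle O4-C7-N3-C5 is about 0° at the outset, -61° at the top and about -150° at the finish. At the top C5 and H3 straddle the carbonyl plane and lean toward O4. Bond lengths and angles come next. C7-N3 moves from 1.36 Å through 1.44 Å at the top to 1.37 Å. The sum of the three bond angles at N3 goes from 360° at the outset to about 340° at the top and to 355° at the finish. At the outset C7-C6 is 1.48 Å, at the top 1.45 Å, at the finish 1.47 Å. The group joined through N3-C5 turns as well, and at the outset the tilt about N3-C5, counted from flat, is about 5°, at the top about 35°, at the finish about 30°.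

Now the energies. Gas-phase electronic energy is meant, measured from the first minimum, where nothing else is named. The passage takes a climb of 17.3 kcal/mol in electronic energy to the saddle point, alongside a free energy barrier of 16.3 kcal/mol at 298 K (low modes after Grimme). The path started from a single starting conformer. The second minimum sits 6.0 kcal/mol above the first in electronic energy. The second minimum departs through 11.3 kcal/mol in electronic energy for the reverse step. The potential approximates ωB97M-V with def2-TZVPD. In free energy at 298 K the end lies at 6.0 kcal/mol against the start. Just one of the two ways over the top was calculated.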